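`Cl[C:1]#[N+:6][O-:8].CC[C:5]#[C:4]C>>CC[c:5]1[c:1](Cl)[n:6][o:8][c:4]1C`

`CC(C)[C:1]#[N+:6][O-:8].CC[C:5]#[C:4]C>>CC[c:5]1[c:1](C(C)C)[n:6][o:8][c:4]1C`

Each of the two reactions drawn here, read from left to right, is a 1,3-dipolar cycloaddition of a nitrile oxide to an alkyne.

The single change between the two structures lies in the group on C1: a chlorine atom in the chloro member, and an isopropyl group, bound through its central carbon, in the isopropyl member. C1 is the terminal carbon of the nitrile oxide, joined by a triple bond to N6, which carries the formal positive charge and is bonded in turn to O8, which carries the formal negative charge. The partner in both members is one and the same alkyne, whose triple bond C5-C4 carries an ethyl group on C5 and a methyl group on C4. In each reaction two bonds form, C1-C5 and O8-C4, and no bond breaks. The atoms C1, N6 and O8 of the nitrile oxide and the alkyne carbons C5 and C4 close one five-membered ring. The changed group sits directly on a reacting atom, C1, one end of the new bond C1-C5. Each product is an isoxazole in which C1 bears the chlorine atom or the isopropyl group, C5 the ethyl group and C4 the methyl group, with O8 and N6 bonded to each other in the ring.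

The two barriers have the same kind of zero: the separated molecules; no lower barrier is named where the two lie within 1.0 kcal/mol; all barriers here are electronic energies in the gas phase; one set of geometries, from B3LYP-D3(BJ)/def2-SVP, serves both levels.

The barriers at B3LYP/def2-SVP are 12.9 kcal/mol for the chloro member and 19.4 kcal/mol for the isopropyl member; the gap is 6.5 kcal/mol, and the lower barrier is the chloro member's.

For the chloro member the barrier at B3LYP-D3(BJ)/def2-SVP is 6.7 kcal/mol, for the isopropyl member it is 12.1 kcal/mol, a gap of 5.4 kcal/mol with the chloro member as the lower.

With the change of level the chloro member's barrier moves by -6.2 kcal/mol and the isopropyl member's by -7.3 kcal/mol; the gap between the two, counted as the isopropyl member's barrier less the chloro member's, changes from +6.5 kcal/mol to +5.4 kcal/mol, by 1.1 kcal/mol.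

Over 182 counted pairs, made of 139 reactions of this class, by size, the median move is 6.2 kcal/mol for a barrier and 0.5 kcal/mol for a gap, and eight gaps of ten move by 1.0 kcal/mol or less; the order that is called at B3LYP/def2-SVP, in 102 pairs, stands at B3LYP-D3(BJ)/def2-SVP in 87, is turned round in none and is too close to call in 15; this pair is one of those counted.

With a further pair of the class in view, the gap at B3LYP/def2-SVP stands for the gap at B3LYP-D3(BJ)/def2-SVP, give or take 1.0 kcal/mol in eight cases of ten; a barrier by itself moves by 6.2 kcal/mol in the median, at least twice as far as a gap (0.5 kcal/mol); none of these numbers says how accurate either level is.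

Here the gap moves by 1.1 kcal/mol, which is beyond the allowance of 1.0 kcal/mol; the pair's order holds: the chloro member has the lower barrier at B3LYP/def2-SVP and at B3LYP-D3(BJ)/def2-SVP.

How often such an estimate holds was counted on some computed cases of the class; for further cases it may hold less often.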